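The question is how high the barrier of the step `c1ccc([C:3]2=[CH:2]C[CH:1]=[CH:8]2)cc1.N#C[C:5]#[CH:7]>>N#C[C:5]1=[CH:7][C@H:2]2C[C@@H:1]1[CH:8]=[C:3]2c1ccccc1` is, and what that figure depends on.

The ring partner has a phenyl group on C3, directly beside the reacting atom C2. Its double bonds are C3-C2 and C1-C8, linked through C8-C3, and a methylene group closes the five-membered ring between C1 and C2. In the alkyne partner the cyano group stands on C5, and C7 carries a hydrogen. C1-C5 and C2-C7 are the two bonds that form, so the cyano-bearing carbon joins C1, and C7 joins the carbon beside the phenyl-bearing one. C8-C3 rises to a double bond, C1-C8 and C3-C2 each drop to a single bond, and the triple bond C5-C7 ends as a double bond.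

As drawn, from left to right, this step is a Diels-Alder reaction with an alkyne as the dienophile.

The forecaster reasoned that the ring would keep the diene in its reactive geometry at no cost. It reasoned that the cyano group would lower the empty orbital of the alkyne and speed the step. The forecaster expected the bending of the linear triple bond to make an alkyne less reactive than an activated alkene. The forecaster judged that trading two pi bonds for two sigma bonds would make the step run downhill. It argued that the phenyl and cyano groups would remain conjugated in the product.

To put figures on the step: unless something else is named, barriers are counted from the separated molecules and given in electronic energy, in the gas phase, at ωB97M-V/def2-TZVP//B3LYP-D3(BJ)/def2-SVP. The calculation arrives at a 15.5 kcal/mol barrier at ωB97M-V/def2-TZVP//B3LYP-D3(BJ)/def2-SVP in the gas phase, in electronic energy, above the separated molecules. The blind forecast of 17.0 kcal/mol for the barrier in electronic energy above the separated molecules at ωB97M-V/def2-TZVP//B3LYP-D3(BJ)/def2-SVP in the gas phase came out 1.5 kcal/mol too high, which counts as a hit.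

That figure depends on the starting point of the count. The two partners can also start from their complex, and from that minimum the saddle point stands at a 19.9 kcal/mol barrier at ωB97M-V/def2-TZVP//B3LYP-D3(BJ)/def2-SVP in the gas phase, in electronic energy, above the complex of the two partners. The two zeros can also be compared directly. Counted from the complex of the two partners the barrier in electronic energy at B3LYP-D3(BJ)/def2-SVP in the gas phase is 5.7 kcal/mol higher than counted from the separated molecules. The depth of the complex is no sharp number here: in a double-zeta basis close partners borrow each other's basis functions, and that lowers both the complex and the transition state by a few kcal/mol against the separated molecules.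

The next matter is the level of theory, with the structures left untouched. Level after level on the same structures (the saddle point and the minima on both sides, from B3LYP-D3(BJ)/def2-SVP), the barrier in electronic energy above the separated molecules in the gas phase reads 7.7 kcal/mol at B3LYP-D3(BJ)/def2-SVP, 6.2 kcal/mol at B3LYP-D3(BJ)/6-31G(d), 13.5 kcal/mol at M06-2X/6-311+G(d,p), 5.6 kcal/mol at PBE0-D3(BJ)/def2-SVP and 15.5 kcal/mol at ωB97M-V/def2-TZVP. Three of these readings can be set against the first one. For the basis set alone, in electronic energy in the gas phase, the change from B3LYP-D3(BJ)/def2-SVP to B3LYP-D3(BJ)/6-31G(d)//B3LYP-D3(BJ)/def2-SVP lowers the barrier, counted from the separated molecules, by 1.5 kcal/mol. For a change of both functional and basis set, in electronic energy in the gas phase, the change from B3LYP-D3(BJ)/def2-SVP to M06-2X/6-311+G(d,p)//B3LYP-D3(BJ)/def2-SVP raises the barrier, counted from the separated molecules, by 5.8 kcal/mol. For the functional alone, in electronic energy in the gas phase, the change from B3LYP-D3(BJ)/def2-SVP to PBE0-D3(BJ)/def2-SVP//B3LYP-D3(BJ)/def2-SVP lowers the barrier, counted from the separated molecules, by 2.1 kcal/mol.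

What remains is where the step leads. The path ends with a reaction energy of -37.4 kcal/mol at ωB97M-V/def2-TZVP//B3LYP-D3(BJ)/def2-SVP in the gas phase, in electronic energy, between the minima at the two ends of the path. The same minima show a reaction energy of -34.8 kcal/mol at B3LYP-D3(BJ)/def2-SVP in the gas phase, in electronic energy, between the minima at the two ends of the path. The separated species show a reaction energy of -41.7 kcal/mol at ωB97M-V/def2-TZVP//B3LYP-D3(BJ)/def2-SVP in the gas phase, in electronic energy, between the separate, relaxed molecules of the two sides. The blind forecast of -33.0 kcal/mol for the reaction energy in electronic energy between the separate, relaxed molecules of the two sides at ωB97M-V/def2-TZVP//B3LYP-D3(BJ)/def2-SVP in the gas phase came out 8.7 kcal/mol too high.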